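`C[Si](C)(C)C[CH2:8][C:6][N:2](C)C`

The bond to be made is H8-C6, the bond to be broken is H8-C8, and the reaction as drawn is `C[Si](C)(C)C[CH2:8][C:6][N:2](C)C>>C[Si](C)(C)C/[CH:8]=[CH:6]/[N:2](C)C`. As drawn, from left to right, this step is a 1,2-shift of hydrogen in a singlet carbene.

The reactant, `C[N:2](C)[C:6][CH2:8]C[Si](C)(C)C`, is an aminocarbene. Its carbene carbon, C6, has two neighbours, N2 and C8, and carries no hydrogen. N2 bears two methyl groups in addition to C6. C8 is a methylene carbon with four neighbours: H8, a second hydrogen, C6 and the methylene carbon of a trimethylsilylmethyl group. The product, `C[N:2](C)/[CH:6]=[CH:8]/C[Si](C)(C)C`, is an enamine, an alkene with the dimethylamino group on one of its carbons. H8 passes from C8 to C6. H8-C6 is the new bond, and H8-C8 is lost in the same step. C8-C6 rises to a double bond. In the product, C6 has three neighbours, the former H8, N2 and C8, and C8 has three as well: C6, its second hydrogen and the methylene carbon. As drawn, the dimethylamino group on C6 and the trimethylsilylmethyl group on C8 stand trans across the new double bond, and each alkene carbon bears one hydrogen.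

Each reaction energy is taken between the reactant and the product, each at its lowest located minimum; the geometries come from B3LYP-D3(BJ)/def2-SVP and stay the same at both levels; electronic energies in the gas phase are used throughout. This step's reaction energy reads -33.7 kcal/mol at M06-2X/def2-TZVP and -31.9 kcal/mol at ωB97M-V/def2-TZVP: a shift of +1.8 kcal/mol. Among the 117 steps counted for this class, the median shift is +2.5 kcal/mol and eight of ten fall between +1.8 kcal/mol and +3.1 kcal/mol; this step is among those counted and lies at the lower end of that span. For a further step in this class, add 2.5 kcal/mol to its reaction energy at M06-2X/def2-TZVP to estimate the one at ωB97M-V/def2-TZVP, with a margin of 0.7 kcal/mol, that span's farthest reach from its median; the margin tells how well the one level can stand in for the other in this class, not how accurate either is. This step by the rule: -33.7 kcal/mol plus 2.5 kcal/mol comes to -31.2 kcal/mol; the calculation at ωB97M-V/def2-TZVP has -31.9 kcal/mol; the difference, 0.7 kcal/mol, is inside the margin.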